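The reactant `[H]/N=C(\N[NH:5][CH3:7])[N:4](C)N` is built around one central carbon that carries an imine nitrogen and two further nitrogens. One of these is N4, which bears a methyl group and an amino group. The other is a nitrogen with one hydrogen, and it is bonded in turn to N5, which carries one hydrogen and the methyl carbon C7. In the product `[H]/N=C(\N[NH-:5])[N+:4](C)(N)[CH3:7]` the methyl carbon stands on N4, now a nitrogen with four substituents and a formal positive charge, while N5 keeps one hydrogen and a formal negative charge. Two bonds change: C7-N4 forms and C7-N5 breaks. Counting C7, N5, the neighbouring nitrogen, the central carbon and N4 gives a ring of five atoms for the reacting atoms at the transition state.

From the structures one would expect a substitution at a saturated carbon, with the lone pair of N4 attacking C7 opposite to the departing N5. The forecaster reasoned that a ring of five atoms could not give such a displacement the roughly linear arrangement it wants. It reasoned further that N4 should be a poor nucleophile next to the amidine carbon, and that separating charge without a surrounding medium should be costly. The barrier was therefore expected to be very high. The forecaster argued that a step ending in a product of much greater energy should have its transition state late. The forecaster thought that both bond changes would be coupled through the same inverting methyl group, so that neither would precede the other. The forecaster concluded that the path would pass through one transition state with no intermediate.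

Two conventions are needed to follow the path. For the energies, what follows is electronic energy at B3LYP-D3(BJ)/def2-SVP in the gas phase wherever nothing else is named, with each barrier counted from the minimum at the reactant end of the path. For the bonds, bond orders are Wiberg bond orders in the IAO basis and charges are IAO charges.

The place to look is the methyl carbon and its distances to the two nitrogens. At the reactant end, 2% into the stretch of the path in which the bonds change, the electronic energy at B3LYP-D3(BJ)/def2-SVP in the gas phase stands at 36.5 kcal/mol above the minimum at the reactant end of the path; C7-N4 is 2.43 Å long (bond order 0.03), C7-N5 is 1.73 Å long (0.94). What to look at next is the same pair of distances and bond orders close to the product end of the stretch. There, 95% into that stretch the energy stands at 75.7 kcal/mol; C7-N4 is 1.68 Å long (bond order 0.84), C7-N5 is 2.42 Å long (0.09).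

Between these two points lies the top of the path. How high is it? The calculation gives a barrier of 86.6 kcal/mol in electronic energy above the minimum at the reactant end of the path at B3LYP-D3(BJ)/def2-SVP in the gas phase. On the same geometries, the second functional gives a barrier of 89.0 kcal/mol in electronic energy above the minimum at the reactant end of the path at ωB97M-V/def2-TZVP//B3LYP-D3(BJ)/def2-SVP in the gas phase. On the height: the blind forecast of 55.0 kcal/mol for the barrier in electronic energy above the minimum at the reactant end of the path at B3LYP-D3(BJ)/def2-SVP in the gas phase came out 31.6 kcal/mol too low.

Where along the bond changes does the top lie? The calculation finds that the transition state comes at 69% of the stretch of the path in which the bonds change. On the position: the blind forecast that the transition state would be late does not hold: judged by how far the bond changes have come, the transition state is central.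

How does each bond proceed along the stretch? For the bond to the departing nitrogen, C7-N5 is half changed at 60% of the stretch of the path in which the bonds change. For the bond to the receiving nitrogen, C7-N4 is half changed at 65% of that stretch. On the sequence: the blind forecast that the two bonds would change together along the path is left without a verdict here.

There remains the number of stages between reactant and product. On the shape of the path: the forecast that the path would run in one stage holds: the path runs in one stage.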